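`C[N:1](O)[C:5](=O)C[C:4](N)=[O:2]`

A methyl group and a hydroxyl group sit on N1 in `C[N:1](O)[C:5](=O)C[C:4](N)=[O:2]>>C[N:1](O)[C@:4]1(N)C[C:5](=O)[O:2]1`. N1 is also bonded to the carbonyl carbon C5, and this end of the molecule is a hydroxamic acid. One methylene carbon links C5 to C4, the carbonyl carbon of a primary amide, with O2 as its carbonyl oxygen and an amino group beside it. A class means here the same pattern of bonds that form, break or change their order, between the same elements; its members are steps of two public data sets, computed anew. The reactant `C[N:1](O)[C:5](=O)C[C:4](N)=[O:2]` is a diamide of malonic acid in which one amide nitrogen bears the methyl and hydroxyl groups. Each carbonyl carbon in it bears one nitrogen and one carbonyl oxygen, and the methylene carbon stands between them. In this step two bonds form and one breaks, and a fourth bond changes its order. N1-C5 breaks and N1-C4 forms, so the nitrogen with its methyl and hydroxyl groups changes carbon. C5-O2 forms and C4-O2 drops to a single bond, so O2 now bridges the two carbons that were carbonyl carbons in the reactant. At the saddle point N1, C4, O2 and C5 form a ring of four atoms. The product `C[N:1](O)[C@:4]1(N)C[C:5](=O)[O:2]1` is an isomer of the reactant and a four-membered lactone, its ring made of C4, O2, C5 and the methylene carbon. C4 now bears N1, the amino group, O2 and the methylene carbon, and it is drawn as a stereocentre. C5 bears O2, its own carbonyl oxygen and the methylene carbon. Geometries from B3LYP-D3(BJ)/def2-SVP; on them electronic energies in the gas phase, barriers from the minimum at the reactant end of the path. The barrier of this step: 75.4 kcal/mol at B3LYP/def2-SVP; 74.3 kcal/mol at B3LYP-D3(BJ)/def2-SVP; the move, -1.1 kcal/mol. For that change the class's median is -0.3 kcal/mol over 96 steps computed alike; eight of ten lie between -1.0 kcal/mol and +0.2 kcal/mol; this step lies under the lower end of that span. A small median move, -0.3 kcal/mol: what counts on a next step of this class computed alike is the allowance, 0.7 kcal/mol around the barrier at B3LYP/def2-SVP with the median added: it held in eight of ten or more of these steps. For this step the sum did not come within the allowance: 75.1 kcal/mol, 0.8 kcal/mol from its barrier at B3LYP-D3(BJ)/def2-SVP; taken as it is, the barrier at B3LYP/def2-SVP misses that at B3LYP-D3(BJ)/def2-SVP by 1.1 kcal/mol; this step is itself among the 96 steps counted.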